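`FC(F)(F)[CH:9]=[CH2:7].C[C:1](=[O:5])[O:6][OH:2]>>FC(F)(F)[C@@H:9]1[CH2:7][O:2]1.C[C:1]([OH:5])=[O:6]`

`[CH2:7]=[CH2:9].C[C:1](=[O:5])[O:6][OH:2]>>[CH2:7]1[CH2:9][O:2]1.C[C:1]([OH:5])=[O:6]`

Each of the two reactions drawn here, read from left to right, is an epoxidation of an alkene by a peracid (the Prilezhaev reaction).

The single change between the two structures stands on C9: the trifluoromethyl member carries a trifluoromethyl group there, and the hydrogen member carries a hydrogen atom. The changed group is bonded directly to an alkene carbon, and that carbon gains a bond to oxygen in the reaction. C7 is a methylene end in both members. The alkene of the trifluoromethyl member is a propene whose methyl carbon bears three fluorine atoms; the alkene of the hydrogen member is ethylene. Both members use peracetic acid as the oxidant. In it, C1 bears a methyl group, the carbonyl oxygen O5 and the oxygen O6, and O6 is bonded to the hydroxyl oxygen O2, which holds H2. In both reactions C7-O2 and C9-O2 form, and O2-O6 breaks. O2-H2 breaks and H2-O5 forms. C7-C9 drops to a single bond, C1-O5 drops to a single bond, and O6-C1 rises to a double bond. C7, C9 and O2 close a three-membered ring. The trifluoromethyl member gives the epoxide with the trifluoromethyl group on C9, the hydrogen member gives ethylene oxide, and both give acetic acid, in which O5 holds the former H2.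

The two barriers have the same kind of zero: the separated molecules; no structure is optimised anew for either level: the geometries are those of B3LYP-D3(BJ)/def2-SVP; every barrier below is an electronic energy in the gas phase; which barrier is the lower is said only for gaps over 1.0 kcal/mol. At M06-2X/def2-TZVP one finds a barrier of 33.4 kcal/mol for the trifluoromethyl member and of 30.0 kcal/mol for the hydrogen member: the hydrogen member has the lower barrier, by 3.4 kcal/mol. At ωB97M-V/def2-TZVP the calculation gives 29.4 kcal/mol for the trifluoromethyl member and 26.4 kcal/mol for the hydrogen member; between the two lies a gap of 3.0 kcal/mol, the hydrogen member being the lower. The barriers move by -4.0 kcal/mol for the trifluoromethyl member and by -3.6 kcal/mol for the hydrogen member between M06-2X/def2-TZVP and ωB97M-V/def2-TZVP: the gap (the hydrogen member's barrier less the trifluoromethyl member's) goes from -3.4 kcal/mol to -3.0 kcal/mol and so moves by 0.4 kcal/mol. For the 570 pairs counted in this class, which 412 reactions make up, a barrier's move has a median size of 4.1 kcal/mol, a gap's move one of 0.2 kcal/mol, and eight of ten gaps move by no more than 0.5 kcal/mol; counted over the 443 pairs whose gap is called at M06-2X/def2-TZVP: the same order at ωB97M-V/def2-TZVP in 422, the other order in none, too close to call in 21; this pair is one of those counted. Where a further pair of the class comes in, what the gap is at M06-2X/def2-TZVP serves as the estimate at ωB97M-V/def2-TZVP, and eight of ten stay within 0.5 kcal/mol of that; against a gap's 0.2 kcal/mol, a barrier's own median move is 4.1 kcal/mol: twice as much or more; none of these numbers says how accurate either level is. For this pair the gap's move is 0.4 kcal/mol: within the 0.5 kcal/mol that covers eight cases of ten; and the order stands: the lower barrier is the hydrogen member's at M06-2X/def2-TZVP and at ωB97M-V/def2-TZVP.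

How often such an estimate holds was counted on some computed cases of the class; for further cases it may hold less often.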